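`C=C[C:7](N)([C-:1]=[NH2+:3])[C:4](=C)O`

A vinyl group, an amino group, C1 and C4 all sit on C7 in `C=C[C:7](N)([C-:1]=[NH2+:3])[C:4](=C)O>>C=C/[C:7](N)=[C:1](/[C:4](=C)O)[NH2:3]`. What changes in this step is this: a carbon-carbon bond forms, a carbon-carbon bond breaks, a carbon-carbon single bond becomes a double bond and a carbon-nitrogen double bond becomes a single bond; the class of this step holds steps that start from one molecule, taken from a public data set and computed anew, that share one pattern of such changes with it. The class takes in which changing bonds share an atom and leaves out all else in a structure; in size the members go up to 10 non-hydrogen atoms. C7 of the reactant bears no hydrogen. C1 has two neighbours, C7 and N3, and bears no hydrogen either. It carries a formal minus charge and is double-bonded to N3, which carries a formal plus charge and two hydrogens. The two formal charges sit on neighbouring atoms, and the molecule as a whole is neutral. C4 is an enol carbon: a hydroxyl group and a double bond to a methylene end sit on it, and its third neighbour is C7. In the step this enol carbon passes from C7 to the neighbouring C1: C1-C4 forms and C4-C7 breaks. C1-N3 drops to a single bond, and C1-C7 rises to a double bond. At the saddle point three of the four labelled atoms, C1, C4 and C7, form a ring, and N3 lies outside it. In the product `C=C/[C:7](N)=[C:1](\[NH2:3])[C:4](=C)O` the new double bond has the vinyl and amino groups at C7, and C4 and a neutral amino nitrogen, N3, at C1. Geometries from B3LYP-D3(BJ)/def2-SVP; on them electronic energies in the gas phase, barriers from the minimum at the reactant end of the path. At B3LYP/def2-SVP this step's barrier is 24.9 kcal/mol, at B3LYP-D3(BJ)/def2-SVP 25.7 kcal/mol: a move by +0.8 kcal/mol. The class's own record, 137 steps computed alike: a median move of +0.2 kcal/mol, eight of ten from -0.4 kcal/mol to +0.6 kcal/mol: this step lies over the upper end of that span. In the median the class hardly moves, by +0.2 kcal/mol: what matters is the allowance; take the barrier at B3LYP/def2-SVP of a next step computed alike and add the median of its class; the barrier at B3LYP-D3(BJ)/def2-SVP should lie within 0.6 kcal/mol of that: of the steps counted, eight of ten or more bear that out. Taken as it is, this step's barrier at B3LYP/def2-SVP misses the one at B3LYP-D3(BJ)/def2-SVP by 0.8 kcal/mol; once the median is added the distance is 0.6 kcal/mol (the sum: 25.1 kcal/mol): within the allowance; the allowance is the greater distance from the median to an end of the span, so a step past the end nearer the median may still lie within it. This step is one of the 137 steps counted.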